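`C[CH:5]1[O:1][C:3](=O)[CH2:7]1`

What can be read off the drawn structures before any number is on hand? Each of the four reactants is a ring of four atoms, made up of O1, C3, C7 and C5. C3 bears a carbonyl oxygen outside the ring, C7 is a methylene carbon, and C5 is bonded to the ring oxygen O1. The methyl member, written out as `C[CH:5]1[O:1][C:3](=O)[CH2:7]1>>C[CH:5]=[CH2:7].O=[C:3]=[O:1]`, displays what all four share. C7-C3 breaks and C5-O1 breaks. C5-C7 rises to a double bond and C3-O1 rises to a double bond. One fragment is an alkene, the other is `O=C=O`. The reacting atoms form a ring of four atoms at the transition state in every member.

What differs from member to member? Only the group on C5, the carbon that gives up its bond to O1. In `C[CH:5]1[CH2:7][C:3](=O)[O:1]1` it is a methyl group, in `NC(=O)[CH:5]1[CH2:7][C:3](=O)[O:1]1` a carbamoyl group joined through its carbonyl carbon, in `O=[C:3]1[CH2:7][CH2:5][O:1]1` a hydrogen atom, in `O=[C:3]1[CH2:7][CH:5](O)[O:1]1` a hydroxy group joined through its oxygen. The varied group therefore sits directly on one reacting atom and one bond away from C7 and O1. As drawn, two members put a carbon atom on C5, one puts an oxygen atom with lone pairs there, and one leaves the position unsubstituted.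

What would somebody with only these drawings say? The forecaster reasoned that the bond from C5 to O1 would run ahead of the other breaking bond, and that positive charge would gather on C5. It reasoned that the group on C5 should decide the barrier by how well it tolerates that charge. The hydroxy group was expected to help most, through a lone pair given to C5. The methyl group was expected to help too, though more weakly. Hydrogen should offer nothing and serve as the reference. The forecaster thought that the carbamoyl group would pull density away from C5, and that its conjugation with the new alkene would count chiefly in the product. The expected sequence of barriers, rising, was hydroxy, methyl, hydrogen, carbamoyl.

Before any energy can be weighed, its convention has to be known: barriers are counted from the minimum at the reactant end of the path; unless something else is named they are given in electronic energy, in the gas phase, at ωB97M-V/def2-TZVP//B3LYP-D3(BJ)/def2-SVP. On the ranking of the four, the blind forecast that the barriers would rise in the order the hydroxy member, the methyl member, the hydrogen member and the carbamoyl member holds as far as the calculation tells them apart: in rising order of the barrier in electronic energy above the minimum at the reactant end of the path at ωB97M-V/def2-TZVP//B3LYP-D3(BJ)/def2-SVP in the gas phase: the hydroxy member, 33.1 kcal/mol; the methyl member, 41.3 kcal/mol; the carbamoyl member, 44.5 kcal/mol, and the hydrogen member, 44.6 kcal/mol, about the same. The spread across the members comes out as a range of 11.5 kcal/mol between the lowest and the highest value of the barrier in electronic energy above the minimum at the reactant end of the path at ωB97M-V/def2-TZVP//B3LYP-D3(BJ)/def2-SVP in the gas phase in the series.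

Which other quantity changes from member to member along with these barriers? A sceptic takes the candidates one at a time, and the terms need fixing beforehand: by bond order is meant the Wiberg bond order in the IAO basis, by charge the IAO charge, at B3LYP-D3(BJ)/def2-SVP.

How do the two breaking bonds compare within one saddle point? The calculation finds that at the transition state of the methyl member, C7-C3 is less advanced than C5-O1, and C5-O1 is further along than C7-C3 at the transition state of the carbamoyl member. Likewise at the transition state of the hydrogen member, C5-O1 is further along than C7-C3, and C5-O1 is further along than C7-C3 at the transition state of the hydroxy member. As for the place of the saddle point on the path, the transition state is central in all four members.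

How long are the breaking bonds there? The optimised saddle points stand in rising order of the length of C5-O1 at the transition state: the hydrogen member, 2.07 Å; the methyl member, 2.14 Å; the carbamoyl member, 2.19 Å; the hydroxy member, 2.23 Å. For the other bond they stand in rising order of the length of C7-C3 at the transition state: the hydroxy member, 1.73 Å, and the carbamoyl member, 1.76 Å, about the same; the methyl member, 1.80 Å; the hydrogen member, 1.85 Å. Does the C5-O1 distance go along with the barrier?

Among the four members, in four of the five pairs that differ in both, the lower barrier in electronic energy above the minimum at the reactant end of the path at ωB97M-V/def2-TZVP//B3LYP-D3(BJ)/def2-SVP in the gas phase goes with the longer C5-O1 distance at the transition state, in the other one with the shorter.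

Now the energy of the whole reaction. The computed paths end with a reaction energy for the methyl member of -9.3 kcal/mol in electronic energy between the minima at the two ends of the path at ωB97M-V/def2-TZVP//B3LYP-D3(BJ)/def2-SVP in the gas phase. Next to it stands a reaction energy for the carbamoyl member of -9.8 kcal/mol in electronic energy between the minima at the two ends of the path at ωB97M-V/def2-TZVP//B3LYP-D3(BJ)/def2-SVP in the gas phase. The unsubstituted ring has a reaction energy for the hydrogen member of -11.0 kcal/mol in electronic energy between the minima at the two ends of the path at ωB97M-V/def2-TZVP//B3LYP-D3(BJ)/def2-SVP in the gas phase. The fourth shows a reaction energy for the hydroxy member of -8.7 kcal/mol in electronic energy between the minima at the two ends of the path at ωB97M-V/def2-TZVP//B3LYP-D3(BJ)/def2-SVP in the gas phase.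

Among the four members, in every pair that differs in both, the lower barrier in electronic energy above the minimum at the reactant end of the path at ωB97M-V/def2-TZVP//B3LYP-D3(BJ)/def2-SVP in the gas phase goes with the higher reaction energy between the minima at the two ends of the path; in two further pairs the barrier differs though the reaction energy does not.

That leaves the charges on the ring atoms. On the ring oxygen the members come in rising order of the charge on O1 at the transition state: the carbamoyl member, -0.54 e, and the hydroxy member, -0.54 e, about the same; the methyl member, -0.51 e; the hydrogen member, -0.48 e. On the methylene carbon they come in rising order of the charge on C7 at the transition state: the hydroxy member, -0.42 e; the hydrogen member, -0.39 e, and the methyl member, -0.39 e, about the same; the carbamoyl member, -0.36 e. The carbon that bears the varied group remains, and there the members line up in rising order of the charge on C5 at the transition state: the hydrogen member, -0.04 e; the carbamoyl member, 0.06 e; the methyl member, 0.12 e; the hydroxy member, 0.28 e. Does the charge on C5 go along with the barrier?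

Among the four members, in every pair that differs in both, the lower barrier in electronic energy above the minimum at the reactant end of the path at ωB97M-V/def2-TZVP//B3LYP-D3(BJ)/def2-SVP in the gas phase goes with the more positive charge on C5 at the transition state.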